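The bonds that change in `N#Cc1cccc([C:6]2=[C:2](Cl)[C@H:8]3CC[C@@H:9]2[C:1]3=[O:4])c1>>N#Cc1cccc([C:6]2=[CH:9]CC[CH:8]=[C:2]2Cl)c1.[C-:1]#[O+:4]` are C8-C1, C9-C1, C8-C2, C6-C9, C1-O4 and C2-C6. Which of them break outright? Two do: C8-C1 breaks and C9-C1 breaks, and both run to C1, the carbonyl carbon. No new connection between atoms appears anywhere in the scheme; the other four bonds join the same atoms on both sides and differ in order alone.

What holds C1 in the reactant? In `N#Cc1cccc([C:6]2=[C:2](Cl)[C@H:8]3CC[C@@H:9]2[C:1]3=[O:4])c1` C1 bridges C8 and C9, the two ring carbons that each carry one hydrogen. The six-membered ring runs from C6 through C2, C8, two methylene carbons and C9 back to C6. Through C1 the same atoms also form two five-membered rings, one with C2 and C6, the other with the methylene carbons. C2 bears chlorine, C6 bears a benzene ring with a cyano group meta to C6, and the double bond of the bicycle lies between C2 and C6.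

What remains once C1 has gone? The product `N#Cc1cccc([C:6]2=[CH:9]CC[CH:8]=[C:2]2Cl)c1` keeps the six-membered ring, with chlorine on C2 and the aryl group on C6. C8-C2 rises to a double bond, C6-C9 rises to a double bond, and C2-C6 drops to a single bond, which gives a conjugated diene in the ring. C8 and C9 each keep their hydrogen, and the two methylene carbons stay as drawn.

And the bridge? C1 and O4 leave as `[C-:1]#[O+:4]`, carbon monoxide, and C1-O4 is a double bond in the ketone and a triple bond in the small molecule. All six changes belong to the same step: one saddle point lies between the ketone and the two products.

How high is that saddle point?

Energies are electronic, at B3LYP-D3(BJ)/def2-SVP; the barrier is counted from the minimum at the reactant end of the path; each number in a solvent rests on single points at the gas-phase geometries and is set against the gas phase; 0.5 kcal/mol or less counts as about the same. The calculation finds for this step a barrier of 35.4 kcal/mol in the gas phase. Acetonitrile raises the barrier by 1.3 kcal/mol in the conductor-like model and raises it by 2.5 kcal/mol in SMD. Toluene raises the barrier by 0.7 kcal/mol in the conductor-like model and raises it by 2.0 kcal/mol in SMD. Of the two solvents in the conductor-like model, acetonitrile gives the higher barrier, by 0.6 kcal/mol.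

The charges are IAO charges. The labelled atoms are the carbonyl pair C1 and O4, the alkene carbons C2 and C6, and the bridgeheads C8 and C9: at them C8-C1 and C9-C1 break, C8-C2 and C6-C9 rise to double bonds, C2-C6 drops to a single bond, and C1-O4 rises to a triple bond. At the transition state the labelled atoms bear 0.43 e less charge, signs aside, than at the reactant end of the path. Of every 100 steps computed alike whose labelled atoms bear over 0.10 e less charge, signs aside, at the transition state, acetonitrile in the conductor-like model lowers the barrier in 31, leaves it about the same in 35 and raises it in 34: this step is one of the 34 with the higher barrier; in SMD acetonitrile raises this step's barrier.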